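In `C[Si-:2](C)[S@@H+:6]CCc1c(F)c(F)c(F)c(F)c1F>>C[SiH:2](C)[S:6]CCc1c(F)c(F)c(F)c(F)c1F`, two methyl groups sit on Si2, and S6 carries H6 and a chain of two methylene groups. That chain ends at a six-membered benzene ring, in which fluorine occupies every ring carbon apart from the one bonded to the chain. As drawn, from left to right, this step is a shift of a hydrogen from sulfur to silicon in the Lewis adduct of a silylene with a single thiol molecule, the second half of the insertion into the S-H bond, computed in the gas phase.

The reactant is one molecule in which Si2 and S6 are joined by a single bond. Formal charges stand on exactly these two atoms, minus on Si2 and plus on S6, and the molecule as a whole is neutral. Si2 has three neighbours, the two methyl carbons and S6, and bears no hydrogen. S6 also has three neighbours: Si2, H6 and the methylene carbon of the chain. The step concerns H6, which is bonded to sulfur on the left of the arrow and to silicon on the right. The S6-H6 bond breaks and the Si2-H6 bond forms, between two atoms that are directly bonded to each other. In the product, neither Si2 nor S6 bears a formal charge. The new Si2-H6 bond gives silicon a fourth neighbour, and S6 now bears two, Si2 and the methylene carbon.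

On geometries from B3LYP-D3(BJ)/def2-SVP throughout: electronic energies in the gas phase, with barriers from the reactant at its lowest located minimum. At B3LYP/def2-SVP this step's barrier is 7.9 kcal/mol, at B3LYP-D3(BJ)/def2-SVP 9.1 kcal/mol: a move by +1.2 kcal/mol. The median move among 141 steps of its class computed alike is +0.7 kcal/mol; between -0.7 kcal/mol and +2.0 kcal/mol fall eight of ten moves: this step lies inside that span. The class moves by +0.7 kcal/mol in the median, by less than its allowance; on a single step the median may help or not; the B3LYP-D3(BJ)/def2-SVP barrier of a next step computed alike is estimated from its B3LYP/def2-SVP barrier by adding the class's median, and 1.4 kcal/mol is the allowance: for eight of ten or more of the counted steps the allowance was enough. Taken as it is, this step's barrier at B3LYP/def2-SVP misses the one at B3LYP-D3(BJ)/def2-SVP by 1.2 kcal/mol; with the median added the sum reads 8.6 kcal/mol and misses by 0.5 kcal/mol: within the allowance. This step is itself among the 141 steps counted.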